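Which groups sit at the reacting atoms of `[CH:2]#[N+:5][S-:4].CC(=O)O[CH:7]=[C:6](C)C>>CC(=O)O[C@H:7]1[S:4][N:5]=[CH:2][C:6]1(C)C`?

As drawn, from left to right, this step is a 1,3-dipolar cycloaddition of a nitrile sulfide to an alkene.

What does the nitrile sulfide carry? Its chain runs from C2 through N5 to S4. C2 bears one hydrogen, and that hydrogen is its only substituent. A triple bond joins C2 to N5. N5 carries the formal positive charge, and S4, at the far end of the chain, carries the formal negative charge.

What does the alkene carry? Its double bond joins C7 and C6, and the two ends of that bond are substituted differently. C7 bears one hydrogen and the single-bonded oxygen of an ester group, an acetate. C6 bears two methyl groups and has no hydrogen.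

Which atoms of one molecule meet which atoms of the other? The two ends of the nitrile sulfide chain each take one end of the alkene. C2-C6 forms, joining the hydrogen-bearing carbon of the chain to the carbon with the two methyl groups. S4-C7 forms, joining the sulfur to the carbon with the ester oxygen. Two bonds form, and as drawn none breaks.

What becomes of the multiple bonds? C2-N5 goes from a triple bond to a double bond. C6-C7 drops to a single bond. N5 and S4 carry formal charges in the reactant, and the drawn product shows none.

What is new in the product? The two new bonds close a ring of five atoms, in which sulfur and nitrogen are neighbours. C7 is now a stereocentre, bearing its hydrogen, the ester oxygen, S4 and C6, while C6 is a ring carbon with its two methyl groups.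

Both barriers count from the separated molecules, at B3LYP-D3(BJ)/def2-SVP, with geometries and harmonic frequencies of that level, as ideal gases at 298.15 K and 1 atm each; in this class two molecules meet at the saddle point. The Gibbs free energy of activation is the electronic barrier plus the changes in zero-point energy and thermal enthalpy, plus the entropy term, which is minus the temperature times the change in entropy. In electronic energy 6.0 kcal/mol, in free energy 18.7 kcal/mol: this reaction's correction comes to +12.7 kcal/mol. The entropy term alone comes to +12.3 kcal/mol: at the saddle point two molecules move as one unit, and free motion has turned into vibration. Over 491 counted reactions of the class: a median of +13.3 kcal/mol, +12.2 kcal/mol to +14.8 kcal/mol for four in five; here it lies inside that range. A margin of 1.5 kcal/mol around the electronic barrier plus 13.3 kcal/mol took in at least four in five of these reactions: keep it for a further reaction. 6.0 kcal/mol plus 13.3 kcal/mol makes 19.3 kcal/mol; computed: 18.7 kcal/mol; the gap, 0.6 kcal/mol, lies inside the margin.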